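Right, structures come before anything else. The azide is `CS(=O)(=O)[N:6]=[N+:4]=[N-:8]`. The alkyne is `C[Si](C)(C)[C:7]#[CH:1]`. The reaction as drawn is `CS(=O)(=O)[N:6]=[N+:4]=[N-:8].C[Si](C)(C)[C:7]#[CH:1]>>C[Si](C)(C)[c:7]1[n:8][n:4][n:6](S(C)(=O)=O)[cH:1]1`.

I read the azide from its sulfur end. N6 is bonded to the sulfur of the methanesulfonyl group. That sulfur also carries two oxygens and one methyl group. N6, N4 and N8 make a chain with N4 in the middle. N4 carries the formal plus charge. N8 stands at the open end of the chain and carries the formal minus charge.

Now the alkyne. C7 carries the trimethylsilyl group, with three methyl groups on silicon. C1 carries a hydrogen. C1-C7 is the triple bond.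

The product is `C[Si](C)(C)[c:7]1[n:8][n:4][n:6](S(C)(=O)=O)[cH:1]1`. I trace its ring atom by atom: C7, N8, N4, N6, C1, and round to C7. The drawn product has a five-membered ring. The sulfonyl group stays on N6, the silyl group stays on C7, and C1 keeps its hydrogen. N4 sits between N6 and N8, bonded to both.

So I can name the reacting atoms: N6 and N8 at the two ends of the chain, C1 and C7 at the two ends of the triple bond. Two bonds must form: N6-C1 and N8-C7. The sulfonyl nitrogen bonds to the carbon with the hydrogen, and the terminal nitrogen bonds to the carbon with the silyl group.

As drawn, from left to right, this step is a 1,3-dipolar cycloaddition of an azide to an alkyne.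

I have the bonds. Energy and position along the path are still open, and I fix my terms for them now. Unless the sentence names something else, read every energy as electronic energy at B3LYP-D3(BJ)/def2-SVP in the gas phase and every barrier as measured from the complex of the two partners. The bond orders are of Wiberg's kind, in the IAO basis and the charges are IAO charges. The path runs in one stage.

Where on the path does the transition state lie? The transition state is reached at 31% of the stretch of the path in which the bonds change.

How far have the bond changes come at that point? Judged by how far the bond changes have come at the transition state, 24% on average (under 40% early, over 60% late), the transition state is early; the per cent of the stretch says where it lies on the way, which is another measure.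

And how high is it? The calculation gives a barrier that comes to 19.2 kcal/mol above the complex of the two partners, in electronic energy at B3LYP-D3(BJ)/def2-SVP in the gas phase. Beside it I set a barrier that comes to 22.4 kcal/mol above the complex of the two partners, in electronic energy at ωB97M-V/def2-TZVP//B3LYP-D3(BJ)/def2-SVP in the gas phase.

I move on along the path and look at N6-C1 and N8-C7 again. 52% of the way along the stretch of the path in which the bonds change, the electronic energy at B3LYP-D3(BJ)/def2-SVP in the gas phase lies 13.1 kcal/mol above the complex of the two partners; N6-C1 measures 1.91 Å (bond order 0.58), N8-C7 measures 1.99 Å (0.60).

I keep my attention on the same pair, N6-C1 and N8-C7. 99% of the way along that stretch, the energy lies at -40.1 kcal/mol; N6-C1 measures 1.42 Å (bond order 1.17), N8-C7 measures 1.42 Å (1.23).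

At 99% of that stretch the path is not yet at its end: the energy there lies 14.2 kcal/mol above the minimum at the product end of the path. For the whole step, the calculation gives a -54.3 kcal/mol reaction energy between the minima at the two ends of the path, in electronic energy at B3LYP-D3(BJ)/def2-SVP in the gas phase.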